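I start with what is drawn. The nitrile ylide is `[CH:4]#[N+:6][CH2-:1]`, and the alkene is `C[C:7](C)=[CH:2]OC(F)(F)F`. On the dipole, C4 carries one hydrogen and a triple bond to N6. N6 carries the formal positive charge. C1 is a methylene end and carries the formal negative charge. On the alkene, C7 bears two methyl groups and no hydrogen. C2 bears one hydrogen and an oxygen, and that oxygen carries a trifluoromethyl group. Neither molecule is symmetric, so two orientations are open.

I write out the fork. Path 2 is `[CH:4]#[N+:6][CH2-:1].C[C:7](C)=[CH:2]OC(F)(F)F>>C[C:7]1(C)[CH2:1][N:6]=[CH:4][C@H:2]1OC(F)(F)F`. Here C4-C2 forms and C1-C7 forms. Path 1 ends at `C[C:7]1(C)[CH:4]=[N:6][CH2:1][C@H:2]1OC(F)(F)F`. Here C4-C7 forms and C1-C2 forms. On both paths C2-C7 drops to a single bond. Each product is a ring of five atoms with one carbon-nitrogen double bond. N6 gains no new partner in either drawing. C7 ends up with four carbon neighbours on both paths. C2 keeps its hydrogen and its oxygen on both paths. So the whole difference lies in which end of the dipole meets which end of the alkene.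

What would one say from the structures alone? The forecaster reasoned, probably mistakenly, that C1 would be the nucleophilic end of the dipole; in a simple nitrile ylide that end is usually the nitrile carbon, C4. On the same probably mistaken premise, it thought that C4 would be the electrophilic end. It argued that C7 would be where the alkene gives up electrons. It also argued that C2 would be where the alkene takes them up. From those premises, the forecaster reasoned that path 1 would match both pairs of ends. It argued that path 2 would invert both pairings. The forecaster thought that the slimmer C4 would suit the two methyl groups on C7 better than C1 would. The forecaster judged that the trifluoromethyl group on oxygen would weaken the electronic bias. The forecaster expected that path 1 would have the lower barrier, and it guessed a definite size for the gap.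

The setting, unless another is named: electronic energy, ωB97M-V/def2-TZVP//B3LYP-D3(BJ)/def2-SVP, the gas phase, with a barrier measured from the separated molecules. On the ordering of the two barriers, the blind forecast that path 1 would have the lower barrier holds: the barrier in electronic energy above the separated molecules at ωB97M-V/def2-TZVP//B3LYP-D3(BJ)/def2-SVP in the gas phase on path 1, 10.4 kcal/mol, is lower than that on path 2, 11.9 kcal/mol. The blind forecast of 3.0 kcal/mol for the gap by which path 1 would lie below the other, both barriers taken in electronic energy above the separated molecules at ωB97M-V/def2-TZVP//B3LYP-D3(BJ)/def2-SVP in the gas phase, came out 1.5 kcal/mol too large, which counts as a hit.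

I commit to the result for the pair. Path 1 is favoured over path 2, of the paths computed, and the barrier in electronic energy above the separated molecules at ωB97M-V/def2-TZVP//B3LYP-D3(BJ)/def2-SVP in the gas phase of path 1 lies 1.5 kcal/mol below that of path 2.

Now I look at the two saddle points themselves. The bond orders are of Wiberg's kind, in the IAO basis and the charges are IAO charges, at B3LYP-D3(BJ)/def2-SVP. Where on the path do they stand? The transition state is early in both paths. How do the two new bonds share the work on each path? At the transition state of path 2, C4-C2 and C1-C7 are about equally far along, and C4-C7 and C1-C2 are about equally far along at the transition state of path 1. The two paths are about the same in the mean share of their change in bond order that the two forming bonds have made, the charge on C1 and the synchronicity, all at the transition state.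

What differs, then? I check C4 in both structures. The charge on C4 at the transition state of path 2, -0.09 e, is more positive than that at the transition state of path 1, -0.12 e. Now the two alkene carbons, path by path. Path 2 has 0.00 e on C2 at the transition state of path 2 and -0.02 e on C7. Path 1 has -0.04 e on C2 at the transition state of path 1 and 0.02 e on C7.

I move on to the two rings as finished molecules. The reaction energy in electronic energy between the separate, relaxed molecules of the two sides at ωB97M-V/def2-TZVP//B3LYP-D3(BJ)/def2-SVP in the gas phase on path 2, -73.6 kcal/mol, is higher than that on path 1, -75.1 kcal/mol.

One check remains, the energies at the level of the geometries. The barrier in electronic energy above the separated molecules at B3LYP-D3(BJ)/def2-SVP in the gas phase on path 2, 9.4 kcal/mol, is higher than that on path 1, 7.9 kcal/mol.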